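Everything bonded stays put on both sides of this step: the same atoms, the same connections, the same stereocentre in the outer ring, with start and end drawn alike. `OC[C@]1(COC(Nc2cc(c([O:7]c3[c:3]4c(ncn3)[nH][cH:5][c:1]4-[c:4]3[c:8](cc(c[cH:10]3)OC)[F:9])c(c2)F)F)=NC1)C` The moving part is the bond C1-C4, which links a five-membered ring to a benzene ring. The step is a rotation around the bond linking two aromatic rings, by way of the flat form. Every figure in these notes comes from one calculation. The structures and energies were taken from a neural network potential named OrbMol v2. Now for the neighbours. C1 sits in the five-membered ring, which holds a nitrogen with its hydrogen and is fused to a six-membered ring with two nitrogens. C4 sits in the benzene ring, which carries a methoxy group opposite C4. Around C1-C4, C8 bears a fluorine, C10 bears a hydrogen, C3 belongs to a fused ring and C5 bears a hydrogen. Note also the carbon bonded to C3: it carries O7, an ether oxygen leading out to a difluorinated benzene ring, and that ring carries an amino link to a six-membered ring with a methyl and a hydroxymethyl group. O7 reaches toward the axis from one side. Which atoms pass which as the rings go through? How far does the twist travel? How tight do the contacts get, and do the bond and the angle at C1 give way? What does the passage cost, and does either end win?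

Take the shape first. At the transition state C3 faces C10 and C5 faces C8. At the saddle point the twist of one ring against the other comes to 0°; it is about 40° in the form it leaves and about 40° in the form it reaches. The torsion C3-C1-C4-C8 is 180° at the saddle. At the transition state, where C3 meets C10, O7···H10 is down to 1.99 Å. At the transition state, where C5 meets C8, H5···F9 is down to 2.10 Å. The angle C3-C1-C4 passes from 128° through 131° in the transition state to 128°. C1-C4 passes from 1.47 Å through 1.48 Å at the saddle to 1.47 Å.

The potential approximates ωB97M-V in def2-TZVPD. Now the energies. Numbers mean gas-phase electronic energy, counted from the starting form, if nothing else is said. The passage takes a 3.3 kcal/mol barrier in electronic energy and a barrier of 4.1 kcal/mol in free energy at 298 K, low modes after Grimme. A single initial conformer underlies the barrier. The end minus the start is 0.1 kcal/mol in electronic energy, too little to call one the lower. In free energy at 298 K the end lies at 0.0 kcal/mol against the start. Only this passage was computed, not the one that brings C3 past C8.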